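The bonds to be made and broken are named by the atom labels of `N#[C:4][CH:6](C[C:3](O)=[O:7])[OH:2]>>N#[C:4][C:3](O)(C[CH:6]=[O:2])[OH:7]`. In this step a carbon-carbon bond forms, a hydrogen-oxygen bond forms, a carbon-carbon bond breaks, a hydrogen-oxygen bond breaks, a carbon-oxygen single bond becomes a double bond and a carbon-oxygen double bond becomes a single bond; the steps of its class, steps that start from one molecule, taken from two public data sets and computed anew, all share this pattern of bonds between the same elements. The class takes in which changing bonds share an atom and leaves out all else in a structure; in size the members go up to 10 non-hydrogen atoms. C3-C4 and O7-H2 are the two new bonds, and C6-C4 and O2-H2 are the two that break. The reactant is a carboxylic acid with a three-carbon chain. C3 is its carboxyl carbon, bearing a hydroxyl oxygen, the doubly bonded O7 and the methylene carbon of the chain. That methylene carbon links C3 to C6, which bears one hydrogen, the cyano group through its carbon C4, and the hydroxyl group made up of O2 and H2. C6 and C3 stand one carbon apart. The cyano group passes from C6 to C3, and H2 passes from O2 to O7. C6-O2 rises to a double bond, and C3-O7 drops to a single bond. At the saddle point the reacting atoms form a ring of six atoms: C4, C3, O7, H2, O2 and C6. In the product, C6 is an aldehyde carbon bearing one hydrogen and the doubly bonded O2, and C3 bears the cyano group and two hydroxyl groups. Both barriers are electronic energies in the gas phase, counted from the minimum at the reactant end of the path, on geometries from B3LYP-D3(BJ)/def2-SVP. 58.8 kcal/mol at B3LYP-D3(BJ)/def2-SVP, 60.6 kcal/mol at ωB97M-V/def2-TZVP: this step's barrier moves by +1.8 kcal/mol between the two. The 178 steps of its class computed alike show +4.3 kcal/mol in the median for that change, eight of ten between +1.9 kcal/mol and +7.0 kcal/mol: this step lies under the lower end of that span. What carries over to a next step computed alike is the barrier at B3LYP-D3(BJ)/def2-SVP plus the class's median, with an allowance of 2.7 kcal/mol, as an estimate of the barrier at ωB97M-V/def2-TZVP: of the steps counted, eight of ten or more bear that out. On this step itself the barrier at B3LYP-D3(BJ)/def2-SVP lies 1.8 kcal/mol from the one at ωB97M-V/def2-TZVP; the median added brings it to 63.1 kcal/mol, 2.5 kcal/mol away: within the allowance; here the barrier at B3LYP-D3(BJ)/def2-SVP taken as it is lies nearer than the sum; that allowance is the span's longer side from the median: a step can lie beyond the end nearer the median and within the allowance. This step belongs to the 178 steps counted.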